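The forecaster saw the drawn step `COc1cccc[n:3]1.C1C[CH:2]([Br:5])C1>>COc1cccc[n+:3]1[CH:2]1CCC1.[Br-:5]`, the bonds that change, the level and the medium. Energies, lengths and charges of the calculation lay out of its sight. The step drawn here, read from left to right, is a Menshutkin-type alkylation of an azine at nitrogen by an alkyl halide. Partner A is `COc1cccc[n:3]1`, which bears N3, and partner B is `[Br:5][CH:2]1CCC1`, which bears C2 and Br5. Partner A has a six-membered ring and partner B a four-membered one. The methoxy group of partner A is bonded to the ring carbon next to N3, and Br5 is bonded to C2. As drawn, N3-C2 forms and C2-Br5 breaks, and two neutral molecules give a cation and a bromide anion.

What can be reasoned from that much? The forecaster reasoned that the methoxy group would make N3 a weaker nucleophile and would stand in the way of its approach. It thought that flattening C2 would cost extra energy in the small ring. The forecaster judged that these two penalties would outweigh the help of the polar medium, and it expected a barrier to match. The forecaster argued that a weak nucleophile making ions from neutral molecules would need charge developed before the saddle point. It concluded that the transition state would be late. It expected C2-Br5 to be stretched and N3-C2 to be still long but clearly forming there.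

What has to be known first? The lengths at the saddle point need a yardstick. The two ends of the path supply it, with C2-Br5 at 1.99 Å at the reactant end of the path and N3-C2 at 1.49 Å at the product end of the path. The optimised structure has N3-C2 at 2.37 Å at the transition state. The forecast of 2.12 Å for N3-C2 was 0.25 Å too short. For the bond that must break, the same structure has C2-Br5 at 2.67 Å. The forecast of 2.52 Å for C2-Br5 was 0.15 Å too short, which counts as a hit. How do the three reacting atoms line up? The calculation has an angle N3-C2-Br5 of 155° at the transition state.

Lengths leave the cost open, and a cost needs its terms named. The level is ωB97M-V/def2-TZVP//B3LYP-D3(BJ)/ma-def2-SVP (with p functions on hydrogen) in a conductor-like polarizable continuum model of acetonitrile and the energies are given in electronic energy, unless something else is named; a barrier is counted from the separated molecules; the geometries were optimised in that medium too. What does each partner have to pay, and what comes back from their contact? The 1.2 kcal/mol of electronic energy to distort partner A, the 23.4 kcal/mol of electronic energy to distort partner B and the electronic interaction energy of -7.8 kcal/mol between them add up to the barrier of 16.8 kcal/mol in electronic energy above the separated molecules at B3LYP-D3(BJ)/ma-def2-SVP (with p functions on hydrogen) in a conductor-like polarizable continuum model of acetonitrile. The second figure is a barrier in electronic energy above the separated molecules at ωB97M-V/def2-TZVP//B3LYP-D3(BJ)/ma-def2-SVP (with p functions on hydrogen) in a conductor-like polarizable continuum model of acetonitrile that comes to 22.6 kcal/mol. The blind forecast of 30.0 kcal/mol for the barrier in electronic energy above the separated molecules at ωB97M-V/def2-TZVP//B3LYP-D3(BJ)/ma-def2-SVP (with p functions on hydrogen) in a conductor-like polarizable continuum model of acetonitrile was 7.4 kcal/mol too high.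

How does the step end once the ions are apart? The step closes with a -14.8 kcal/mol reaction energy in electronic energy between the separate, relaxed molecules of the two sides at ωB97M-V/def2-TZVP//B3LYP-D3(BJ)/ma-def2-SVP (with p functions on hydrogen) in a conductor-like polarizable continuum model of acetonitrile. What separates the frontier orbitals of the two molecules? Between the partners the calculation sets a gap of 6.3 eV from the HOMO of partner A to the LUMO of partner B at B3LYP-D3(BJ)/ma-def2-SVP (with p functions on hydrogen) beside a gap of 6.5 eV from the HOMO of partner B to the LUMO of partner A at B3LYP-D3(BJ)/ma-def2-SVP (with p functions on hydrogen).

The last question needs its terms too: by bond order is meant the Wiberg bond order in the IAO basis, by charge the IAO charge, at B3LYP-D3(BJ)/ma-def2-SVP (with p functions on hydrogen). How far have the two bonds come at the saddle point? The structure there carries a bond order of 0.22 for N3-C2 at the transition state and a bond order of 0.37 for C2-Br5. N3-C2 stands at 24% of its change in bond order, and C2-Br5 stands at 60% of its change in bond order. As for the course of the path, along the path the bonds change in one stage, and along the path C2-Br5 changes before N3-C2. The two forming and breaking bonds have made 42% of their change in bond order on average at the transition state. The blind forecast that the transition state would be late does not hold: the transition state is central.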